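`Cl[C:1]([CH:8]=[CH2:7])=[CH2:5].CC/[CH:3]=[N:2]/C`

In this series one position varies: the group on C1 of the diene, which is chloro, bromo, fluoro, methoxy or formyl. The other reactant is the same imine in every case, `CC/C=N/C`. The chloro member serves as the drawn case: `Cl[C:1]([CH:8]=[CH2:7])=[CH2:5].CC/[CH:3]=[N:2]/C>>CC[C@@H:3]1[CH2:7][CH:8]=[C:1](Cl)[CH2:5][N:2]1C`. Two bonds form, C7-C3 and C5-N2, and at the transition state the reacting atoms make a ring of six atoms. C3-N2 drops to a single bond, C1-C5 drops to a single bond, C7-C8 drops to a single bond, and C8-C1 rises to a double bond. The product is `CC[C@@H:3]1[CH2:7][CH:8]=[C:1](Cl)[CH2:5][N:2]1C`, where C1 bears the chloro group in a six-membered ring of N2, C3, C7, C8, C1 and C5.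

What differs sits on C1. This atom is bonded to C5 and to C8, so it stands one bond from C5 and two bonds from C7, the two ends of the diene that take up the new bonds. As drawn, the members fall into three groups by the atom bound to C1. Chloro, bromo and fluoro place a halogen there, as in `C=CC(=C)F`; methoxy places an oxygen, as in `C=CC(=C)OC`; formyl places the carbon of a carbon-oxygen double bond, as in `C=CC(=C)C=O`.

How high is the barrier for each member, and which other quantity changes along with it? What follows is electronic energy at ωB97M-V/def2-TZVP on geometries from B3LYP-D3(BJ)/def2-SVP in the gas phase, with each barrier counted from the separated molecules, wherever nothing else is named. In the calculation, in rising order of the barrier in electronic energy above the separated molecules at ωB97M-V/def2-TZVP//B3LYP-D3(BJ)/def2-SVP in the gas phase: the formyl member, 14.4 kcal/mol; the bromo member, 23.5 kcal/mol, and the chloro member, 24.1 kcal/mol, about the same; the fluoro member, 26.9 kcal/mol; the methoxy member, 29.7 kcal/mol. The spread is a range of 15.3 kcal/mol between the lowest and the highest value of the barrier in electronic energy above the separated molecules at ωB97M-V/def2-TZVP//B3LYP-D3(BJ)/def2-SVP in the gas phase in the series.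

Now the energy of the whole reaction. For the five members, in rising order of the reaction energy in electronic energy between the separate, relaxed molecules of the two sides at ωB97M-V/def2-TZVP//B3LYP-D3(BJ)/def2-SVP in the gas phase: the formyl member, -36.6 kcal/mol; the bromo member, -34.1 kcal/mol, and the chloro member, -33.7 kcal/mol, about the same; the methoxy member, -32.0 kcal/mol, and the fluoro member, -31.7 kcal/mol, about the same. Does the reaction energy go along with the barrier here?

Among the five members, in every pair that differs in both, the lower barrier in electronic energy above the separated molecules at ωB97M-V/def2-TZVP//B3LYP-D3(BJ)/def2-SVP in the gas phase goes with the lower reaction energy between the separate, relaxed molecules of the two sides; in one further pair the barrier differs though the reaction energy does not.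

Next comes the transition state itself, and the distance between the atoms of each new bond. In the optimised structures, in rising order of the length of C7-C3 at the transition state: the methoxy member, 2.22 Å; the fluoro member, 2.34 Å; the chloro member, 2.54 Å, and the bromo member, 2.56 Å, about the same; the formyl member, 2.97 Å. Does this distance go along with the barrier?

Among the five members, in every pair that differs in both, the lower barrier in electronic energy above the separated molecules at ωB97M-V/def2-TZVP//B3LYP-D3(BJ)/def2-SVP in the gas phase goes with the longer C7-C3 distance at the transition state.

The other new bond is C5-N2. For this bond, in rising order of the length of C5-N2 at the transition state: the formyl member, 1.85 Å; the bromo member, 1.89 Å, and the chloro member, 1.89 Å, about the same; the fluoro member, 1.97 Å; the methoxy member, 2.03 Å. And does this second distance go along with the barrier?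

Among the five members, in every pair that differs in both, the lower barrier in electronic energy above the separated molecules at ωB97M-V/def2-TZVP//B3LYP-D3(BJ)/def2-SVP in the gas phase goes with the shorter C5-N2 distance at the transition state.

The bond orders are of Wiberg's kind, in the IAO basis and the charges are IAO charges, at B3LYP-D3(BJ)/def2-SVP. How far has each new bond come at the transition state? On the carbon-carbon side, in rising order of the share of its change in bond order that C7-C3 has made at the transition state: the formyl member, 9%; the bromo member, 23%, and the chloro member, 24%, about the same; the fluoro member, 32%; the methoxy member, 38%. On the nitrogen side, C5-N2 stands at 51% of its change in bond order at the transition state of the formyl member, and at the transition state of the formyl member, C5-N2 is further along than C7-C3. C5-N2 stands at 50% of its change in bond order at the transition state of the chloro member, and at the transition state of the chloro member, C7-C3 is less advanced than C5-N2. C5-N2 stands at 50% of its change in bond order at the transition state of the bromo member, and at the transition state of the bromo member, C5-N2 is further along than C7-C3.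

Where on the path does each transition state stand? The transition state of the chloro member is early, the transition state of the bromo member is early and the transition state of the fluoro member is early. The transition state of the formyl member is early, and the transition state of the methoxy member is central.

What charges do the two atoms of the new bond to nitrogen carry at the transition state? N2 carries a charge of -0.14 e on N2 at the transition state of the formyl member, a charge of -0.20 e on N2 at the transition state of the chloro member and a charge of -0.25 e on N2 at the transition state of the methoxy member. In rising order of the charge on C5 at the transition state: the methoxy member, -0.24 e; the fluoro member, -0.21 e; the bromo member, -0.17 e, and the chloro member, -0.17 e, about the same; the formyl member, -0.14 e.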